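`O=[CH:4][CH2:7][C@@H:1]1N[C@@H:3]1[CH3:2]`

Three bonds have to break and one has to form: C2-H2, C3-C1 and C7-C4 break, and C4-H2 forms. The reactant `O=[CH:4][CH2:7][C@@H:1]1N[C@@H:3]1[CH3:2]` is a three-membered ring of nitrogen and two carbons. C3 bears the methyl group C2, and C1 bears the methylene C7, which in turn holds the aldehyde carbon C4. When H2 passes from the methyl carbon to the aldehyde carbon and C4 is released from C7, formaldehyde `[CH2:4]=O` departs. The ring carbon-carbon bond is given up in the same step. C2-C3 rises to a double bond, and C1-C7 rises to a double bond, so the nitrogen is left with two vinyl groups in `[CH2:7]=[CH:1]N[CH:3]=[CH2:2]`. At the saddle point the reacting atoms C4, H2, C2, C3, C1 and C7 form a ring of six atoms.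

The saddle point and the minima on both sides were optimised at B3LYP-D3(BJ)/def2-SVP in the gas phase; every other level enters as a single point on those geometries. Two questions are open. How high is the barrier for a step that changes this many bonds? By how much does the number differ among the levels applied to this one saddle point? On the convention: unless something else is named, an energy here is an electronic energy at B3LYP-D3(BJ)/def2-SVP in the gas phase, and a barrier is counted from the minimum at the reactant end of the path. For the geometry's own level the calculation returns a 72.4 kcal/mol barrier in electronic energy above the minimum at the reactant end of the path at B3LYP-D3(BJ)/def2-SVP in the gas phase, and the two ends of the path are separated by a 15.5 kcal/mol reaction energy in electronic energy between the minima at the two ends of the path at B3LYP-D3(BJ)/def2-SVP in the gas phase.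

The first alternative keeps the basis set of the optimisation, and it yields a 73.5 kcal/mol barrier in electronic energy above the minimum at the reactant end of the path at B3LYP/def2-SVP//B3LYP-D3(BJ)/def2-SVP in the gas phase. As for the shift, set against B3LYP-D3(BJ)/def2-SVP, B3LYP/def2-SVP//B3LYP-D3(BJ)/def2-SVP raises the barrier, counted from the minimum at the reactant end of the path, by 1.1 kcal/mol, both in electronic energy in the gas phase. The reaction energy found there is a 15.8 kcal/mol reaction energy in electronic energy between the minima at the two ends of the path at B3LYP/def2-SVP//B3LYP-D3(BJ)/def2-SVP in the gas phase.

The two remaining levels share a different basis set. One of them assigns the step a 79.8 kcal/mol barrier in electronic energy above the minimum at the reactant end of the path at M06-2X/def2-TZVP//B3LYP-D3(BJ)/def2-SVP in the gas phase, along with a 19.9 kcal/mol reaction energy in electronic energy between the minima at the two ends of the path at M06-2X/def2-TZVP//B3LYP-D3(BJ)/def2-SVP in the gas phase. In terms of the shift, set against B3LYP-D3(BJ)/def2-SVP, M06-2X/def2-TZVP//B3LYP-D3(BJ)/def2-SVP raises the barrier, counted from the minimum at the reactant end of the path, by 7.4 kcal/mol, both in electronic energy in the gas phase. The other level attaches an 81.1 kcal/mol barrier in electronic energy above the minimum at the reactant end of the path at ωB97M-V/def2-TZVP//B3LYP-D3(BJ)/def2-SVP in the gas phase to the same saddle point, and for the two ends of the path it has a 20.4 kcal/mol reaction energy in electronic energy between the minima at the two ends of the path at ωB97M-V/def2-TZVP//B3LYP-D3(BJ)/def2-SVP in the gas phase. Here set against B3LYP-D3(BJ)/def2-SVP, ωB97M-V/def2-TZVP//B3LYP-D3(BJ)/def2-SVP raises the barrier, counted from the minimum at the reactant end of the path, by 8.7 kcal/mol, both in electronic energy in the gas phase.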